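Two groups sit on the reacting atoms of this pair, and both can be read off the drawing. In the azide `N#Cc1ccc([N:3]=[N+:7]=[N-:1])cc1` the nitrogen N3 carries a phenyl ring with a cyano group para to it, N7 stands in the middle, and the terminal nitrogen N1 carries no substituent. In the alkyne `C1CC1[C:5]#[CH:6]` the triple bond joins C5, which carries a cyclopropyl group, to C6, which carries hydrogen. Each end of the azide can meet each end of the alkyne, and the fork lies in that pairing.

The substituted carbon at substituted nitrogen path is drawn as `N#Cc1ccc([N:3]=[N+:7]=[N-:1])cc1.C1CC1[C:5]#[CH:6]>>N#Cc1ccc(-[n:3]2[n:7][n:1][cH:6][c:5]2C2CC2)cc1`. On it N3-C5 forms and N1-C6 forms, and the cyclopropyl group ends up on the carbon bonded to N3. The substituted carbon at terminal nitrogen path is drawn as `N#Cc1ccc([N:3]=[N+:7]=[N-:1])cc1.C1CC1[C:5]#[CH:6]>>N#Cc1ccc(-[n:3]2[n:7][n:1][c:5](C3CC3)[cH:6]2)cc1`. On it N3-C6 forms and N1-C5 forms, and the cyclopropyl group ends up on the carbon bonded to N1. On both paths N7 stays bonded to N3 and N1, and the three nitrogens lie in a row in the new ring. The two products are `N#Cc1ccc(-n2nncc2C2CC2)cc1` and `N#Cc1ccc(-n2cc(C3CC3)nn2)cc1`.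

The forecaster reasoned from the structures alone that the cyano group would pull electron density out of the azide and make it the electron-poor partner. It reasoned that the cyclopropyl group would act as a donor toward the triple bond. The forecaster expected the filled orbital of the alkyne to sit mainly on C6 and its empty orbital on C5. On the azide side it mistakenly expected the filled orbital on N1 and the empty orbital on N3, though in an azide the filled orbital is larger on the substituted nitrogen and the empty orbital on the terminal one. On that mistaken premise, the dominant orbital pairing should join N3 to C6, and the other pairing should join N1 to C5. The forecaster also thought that the two rings would come too close to each other around a forming N3-C5 bond. The forecaster judged that electronic and spatial preferences would point the same way. The forecaster expected that the substituted carbon at terminal nitrogen path would have the lower barrier, and it guessed a figure for the gap.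

Unless the sentence names something else, read every energy as electronic energy at ωB97M-V/def2-TZVP on geometries from B3LYP-D3(BJ)/def2-SVP in the gas phase and every barrier as measured from the separated molecules. On the barriers, the blind forecast that the substituted carbon at terminal nitrogen path would have the lower barrier does not hold: the barrier in electronic energy above the separated molecules at ωB97M-V/def2-TZVP//B3LYP-D3(BJ)/def2-SVP in the gas phase on the substituted carbon at terminal nitrogen path, 20.0 kcal/mol, is higher than that on the substituted carbon at substituted nitrogen path, 18.8 kcal/mol. The blind forecast of 1.5 kcal/mol for the gap by which the substituted carbon at terminal nitrogen path would lie below the other, both barriers taken in electronic energy above the separated molecules at ωB97M-V/def2-TZVP//B3LYP-D3(BJ)/def2-SVP in the gas phase, came out 2.7 kcal/mol too large. Set side by side, the barrier in electronic energy above the separated molecules at ωB97M-V/def2-TZVP//B3LYP-D3(BJ)/def2-SVP in the gas phase of the substituted carbon at terminal nitrogen path lies 1.2 kcal/mol above that of the substituted carbon at substituted nitrogen path, and the substituted carbon at substituted nitrogen path is favoured over the substituted carbon at terminal nitrogen path, of the paths computed.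

The transition states come next, one path at a time. The reacting atoms form a ring of five atoms at the transition state of the substituted carbon at substituted nitrogen path. Bond orders are Wiberg bond orders in the IAO basis, at B3LYP-D3(BJ)/def2-SVP. Across that ring, N1-C6 at the transition state of the substituted carbon at substituted nitrogen path, 2.06 Å, is shorter than N3-C5, 2.34 Å. In bond order, N3-C5 has covered 17% of the way to its product bond order at the transition state of the substituted carbon at substituted nitrogen path, and N1-C6 has covered 27% of the way to its product bond order.

Turning to the other path, N3-C6 at the transition state of the substituted carbon at terminal nitrogen path, 2.23 Å, is longer than N1-C5, 2.14 Å. Its bond orders give a second view: N3-C6 has covered 21% of the way to its product bond order at the transition state of the substituted carbon at terminal nitrogen path, and N1-C5 has covered 24% of the way to its product bond order. N1-C5 and N3-C6 are about equally far along at the transition state of the substituted carbon at terminal nitrogen path. Along the reaction coordinate, the transition state is early in both paths.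

At the product end of each path, the reaction energy in electronic energy between the separate, relaxed molecules of the two sides at ωB97M-V/def2-TZVP//B3LYP-D3(BJ)/def2-SVP in the gas phase on the substituted carbon at substituted nitrogen path, -70.7 kcal/mol, and that on the substituted carbon at terminal nitrogen path, -71.6 kcal/mol, are about the same. For comparison, the barrier in electronic energy above the separated molecules at B3LYP-D3(BJ)/def2-SVP in the gas phase on the substituted carbon at substituted nitrogen path, 12.5 kcal/mol, is lower than that on the substituted carbon at terminal nitrogen path, 14.2 kcal/mol.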